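`N#CC[C:3]#[N+:7][S-:6].CC(=O)O[CH:9]=[C:4](C)C`

The bonds C3-C4 and S6-C9 form on the methyl-bearing carbon at carbon path; the bonds C3-C9 and S6-C4 form on the methyl-bearing carbon at sulfur path. No bond breaks on either path. C4-C9, drawn as a double bond at the start, drops to a single bond, and C3-N7, drawn as a triple bond at the start, stands as a double bond in either product.

The two paths share their starting structures. In `N#CC[C:3]#[N+:7][S-:6]` the atoms C3, N7 and S6 make a chain, with a formal positive charge on N7 and a formal negative charge on S6. C3 carries the cyanomethyl group, whose cyano group stands outside the bonds that change, and S6 carries no substituent. In `CC(=O)O[CH:9]=[C:4](C)C` the two carbons of the double bond differ as well: C9 carries one hydrogen and the acetoxy group, and C4 carries two methyl groups. The fork lies in the pairing of these ends.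

Either product, `CC(=O)O[C@@H]1SN=C(CC#N)C1(C)C` or `CC(=O)O[C@@H]1C(CC#N)=NSC1(C)C`, is a five-membered ring of sulfur, nitrogen and three carbons. In `CC(=O)O[C@@H]1SN=C(CC#N)C1(C)C` the acetoxy-bearing carbon is bonded to sulfur, and in `CC(=O)O[C@@H]1C(CC#N)=NSC1(C)C` the dimethyl carbon is bonded to sulfur.

Three questions are open. How far have the new bonds come at each transition state? How high does each transition state stand? Do the two products differ in energy?

For the progress of the bonds, the bond orders are of Wiberg's kind, in the IAO basis, at B3LYP-D3(BJ)/def2-SVP. Take the pairing of C3 with the dimethyl carbon C4 and of sulfur with C9: C3-C4 stands at 29% of its change in bond order at the transition state of the methyl-bearing carbon at carbon path, and S6-C9 stands at 23% of its change in bond order. In the other pairing C3 meets C9 and S6 meets C4: C3-C9 stands at 30% of its change in bond order at the transition state of the methyl-bearing carbon at sulfur path, and S6-C4 stands at 24% of its change in bond order.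

Now the heights of the two transition states. Both paths start from one pair of molecules, and barriers are counted from the separated molecules; unless something else is named they are given in electronic energy, in the gas phase, at ωB97M-V/def2-TZVP//B3LYP-D3(BJ)/def2-SVP. Setting the two paths side by side in the calculation, going from the methyl-bearing carbon at sulfur path to the methyl-bearing carbon at carbon path raises the barrier in electronic energy above the separated molecules at ωB97M-V/def2-TZVP//B3LYP-D3(BJ)/def2-SVP in the gas phase by 1.6 kcal/mol, from 7.6 kcal/mol to 9.2 kcal/mol. On these figures, the methyl-bearing carbon at sulfur path is favoured over the methyl-bearing carbon at carbon path, of the paths computed.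

What, then, can be said of the two transition states themselves? Where on the way to the products do they stand? The transition state is early in both paths. Do the paths part in how far the forming bonds have come, or in how evenly they form? The two paths are about the same in the mean share of their change in bond order that the two forming bonds have made and the synchronicity, all at the transition state.

The products remain to be compared, and for them the computed result is that the reaction energy in electronic energy between the separate, relaxed molecules of the two sides at ωB97M-V/def2-TZVP//B3LYP-D3(BJ)/def2-SVP in the gas phase on the methyl-bearing carbon at sulfur path, -58.4 kcal/mol, and that on the methyl-bearing carbon at carbon path, -58.9 kcal/mol, are about the same. One further pair of barriers comes from the energies of the optimised geometries themselves: the barrier in electronic energy above the separated molecules at B3LYP-D3(BJ)/def2-SVP in the gas phase on the methyl-bearing carbon at sulfur path, 1.6 kcal/mol, is lower than that on the methyl-bearing carbon at carbon path, 3.9 kcal/mol.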